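`O=C[C:5]#[N+:9][S-:6].O=C(C1CC1)[CH:3]=[CH2:7]`

Notes to self on this step. The bonds to make are C5-C7 and S6-C3, in the reaction as drawn: `O=C[C:5]#[N+:9][S-:6].O=C(C1CC1)[CH:3]=[CH2:7]>>O=C[C:5]1=[N:9][S:6][C@H:3](C(=O)C2CC2)[CH2:7]1`. No bond is drawn as breaking outright. C5-N9 drops to a double bond. C7-C3 drops to a single bond.

Reading the left partner, `O=C[C:5]#[N+:9][S-:6]`: C5 carries the formyl group and is triple-bonded to N9, N9 bears the formal plus charge, and S6, bonded to N9, bears the formal minus charge. The nitrogen-sulfur link stays in the drawn product. The right partner, `O=C(C1CC1)[CH:3]=[CH2:7]`, is an alkene: C7 is its methylene end, and C3 carries the ketone group, whose carbonyl carbon is also bonded to a cyclopropane ring. Matching the labels, C5 is joined to C7 and S6 to C3, so a ring closes through N9. C3 and C7 are the two alkene carbons, and C5, N9 and S6 are the three-atom unit that goes into the ring.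

The product `O=C[C:5]1=[N:9][S:6][C@H:3](C(=O)C2CC2)[CH2:7]1` holds a new five-membered ring with one nitrogen and one sulfur in it. The formyl group stays on the ring carbon that is double-bonded to nitrogen, the ketone group stands on the ring carbon next to sulfur, and the drawing gives that carbon a defined configuration. In the product, C7 is a ring methylene between C5 and C3, and S6 sits between N9 and C3.

The step drawn here, read from left to right, is a 1,3-dipolar cycloaddition of a nitrile sulfide to an alkene. The path runs in one stage.

Conventions for these notes: energies are given in electronic energy at B3LYP-D3(BJ)/def2-SVP in the gas phase, unless something else is named, and a barrier is counted from the complex of the two partners. For the bonds, the bond orders are of Wiberg's kind, in the IAO basis and the charges are IAO charges.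

The pair to watch along the path is C5-C7 and S6-C3: 2% into the stretch of the path in which the bonds change, the electronic energy at B3LYP-D3(BJ)/def2-SVP in the gas phase stands at 4.4 kcal/mol above the complex of the two partners; C5-C7 is 2.62 Å long (bond order 0.06), S6-C3 is 3.18 Å long (0.04).

Where does the transition state lie? The transition state lies at 22% of the stretch of the path in which the bonds change. Judged by how far the bond changes have come, the transition state is early.

How high is that transition state? For this step the calculation has a barrier of 6.1 kcal/mol in electronic energy above the complex of the two partners at B3LYP-D3(BJ)/def2-SVP in the gas phase. Right beside it stands a barrier of 9.3 kcal/mol in electronic energy above the complex of the two partners at ωB97M-V/def2-TZVP//B3LYP-D3(BJ)/def2-SVP in the gas phase.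

Back to C5-C7 and S6-C3: 25% into the stretch of the path in which the bonds change, the electronic energy at B3LYP-D3(BJ)/def2-SVP in the gas phase stands at 6.0 kcal/mol above the complex of the two partners; C5-C7 is 2.21 Å long (bond order 0.27), S6-C3 is 3.00 Å long (0.15).

Worth noting: the point at 25% of that stretch is not the path's end: its energy stands 47.0 kcal/mol above the minimum at the product end of the path. The step comes with a reaction energy in electronic energy between the minima at the two ends of the path at B3LYP-D3(BJ)/def2-SVP in the gas phase that comes to -41.0 kcal/mol. For steps of this kind the more reliable ωB97M-V/def2-TZVP puts the reaction energy about 10 kcal/mol lower than B3LYP-D3(BJ)/def2-SVP does, which would make it about -51 kcal/mol for this step.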